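What barrier does this step have in two kinds of calculation, and what should I allow for on a next step of its class?

Let us take it slowly and begin with the groups around the reacting atoms in `COC(=O)c1ccc([S@@:9](=[O:6])[C@@H:7](C)[CH3:3])cc1>>COC(=O)c1ccc([S:9][OH:6])cc1.C[CH:7]=[CH2:3]`. The step drawn here, read from left to right, is a sulfoxide syn elimination.

The reactant is a sulfoxide, and S9 is its sulfur. Three groups sit on S9: O6, drawn with a double bond; C7, the central carbon of an isopropyl group; and a benzene ring. That ring is substituted at two para positions, with S9 on one and a methyl ester group on the other. C7 bears one hydrogen and two methyl groups, and C3 is the carbon of one of these. Of the three hydrogens on C3, one moves, and we will call it H3.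

Now read along the reactant from O6: it is bonded to S9, S9 to C7, C7 to C3, and C3 to H3. The two ends of that chain are the atoms that meet. H3-C3 breaks and H3-O6 forms, which hands the hydrogen from carbon to oxygen. C7-S9 breaks as well, and the one molecule becomes two.

One product, `COC(=O)c1ccc([S:9][OH:6])cc1`, is a sulfenic acid: S9 now bears O6 through a single bond, and O6 bears the former H3. The other, `[CH2:3]=[CH:7]C`, is propene: C3-C7 rises to a double bond, C3 is now a methylene end, and C7 bears one hydrogen and a methyl group.

Geometries from B3LYP-D3(BJ)/def2-SVP; on them electronic energies in the gas phase, barriers from the reactant at its lowest located minimum. This step's barrier is 21.8 kcal/mol at B3LYP-D3(BJ)/def2-SVP and 28.2 kcal/mol at B3LYP-D3(BJ)/def2-TZVP: it moves by +6.4 kcal/mol. For that change the class's median is +6.5 kcal/mol over 65 steps computed alike; eight of ten lie between +5.8 kcal/mol and +7.3 kcal/mol; this step lies inside that span. With the median of the class added, the barrier at B3LYP-D3(BJ)/def2-SVP met the one at B3LYP-D3(BJ)/def2-TZVP within 0.8 kcal/mol in eight of ten or more of the counted steps; the same sum and allowance serve for a next step computed alike. This step's own barriers, 21.8 kcal/mol at B3LYP-D3(BJ)/def2-SVP and 28.2 kcal/mol at B3LYP-D3(BJ)/def2-TZVP, differ by 6.4 kcal/mol; the sum with the median, 28.3 kcal/mol, is 0.1 kcal/mol off, within the allowance. This step is itself among the 65 steps counted.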